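Question: the cyclopropane `CC1(C)C(N)C1[C-]=[NH2+]` is the first structure of a chain of two computed steps; which bonds change in each step, what molecules result, and how high does each saddle point lie?

With labels the first structure reads `C[C:8]1(C)[CH:1]([C-:4]=[NH2+:2])[CH:7]1[NH2:9]`. It holds a three-membered carbon ring. The ring atoms are C8, C1 and C7. C8 bears two methyl groups. C7 bears one hydrogen and the amino nitrogen N9, and H9 is one of the hydrogens on N9. C1 bears one hydrogen and the side chain that begins at C4. C4 is drawn with a negative formal charge and with a double bond to N2, and N2 is drawn with two hydrogens and a positive formal charge. C4 has no hydrogen of its own in this drawing.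

Which of several like atoms carries a label into the next step is our convention, no finding; otherwise an atom keeps its label throughout. From the first structure to the last, by the labels: H9-C4 is there at the end and was not at the start; C7-C1 and N9-H9 were there at the start and are not at the end; C8-C1 breaks and forms again on the way.

That leaves three things to ask of each step. Which bonds change in it? What does the next side look like? How high is its saddle point?

Take the first step. In step 1 C8-C1 and C7-C1 break. Both are ring bonds, and C1 belongs to both. On the product side C1 is bonded to neither C8 nor C7, the ring is open, and two molecules stand there: `CC(C)=CN` and `C#CN`. With labels they are `C[C:8](C)=[CH:7][NH2:9]` and `[C:4]([NH2:2])#[CH:1]`. The one holds C8 with its two methyl groups, C7 and the amino nitrogen N9. C8-C7 rises to a double bond. The other holds C1, C4 and N2. N2-C4 drops to a single bond. The formal charges are gone, and C4 and C1 are joined by a triple bond, with one hydrogen on C1.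

What does the saddle point of this step look like? Three of the five named atoms form a ring there, and a bond that changes lies outside it. The optimised structure has 1.87 Å for C8-C1 and 2.38 Å for C7-C1 at the saddle point of step 1. On the measures used from here on: the charges are IAO charges and the bond orders are of Wiberg's kind, in the IAO basis, at B3LYP-D3(BJ)/def2-SVP on the data set's geometries. The two breaking ring bonds show a bond order of 0.51 for C8-C1 at the saddle point of step 1 and a bond order of 0.15 for C7-C1. Around them stand a bond order of 1.34 for C8-C7, a bond order of 2.06 for C4-C1 and a bond order of 1.31 for N2-C4.

How high is this saddle point? At B3LYP-D3/TZVP in the gas phase, all energies are electronic energies, without zero-point or thermal corrections; a barrier counts from the side before its step, each molecule optimised on its own. Bond orders and charges are ours, at B3LYP-D3(BJ)/def2-SVP on the RGD1 data set's geometries; the energies, at B3LYP-D3/TZVP, are the set's own; it tied each saddle point to its reaction by a trained classifier and reports no path followed from any of them at a DFT level. The first step has a barrier of 25.1 kcal/mol for step 1. Alongside comes a reaction energy of 0.1 kcal/mol for step 1.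

At the enamine and the alkyne two directions are open. From the products of step 1 the way back is lower than the way on: 25.0 kcal/mol back over step 1's saddle point, 25.3 kcal/mol on over step 2's.

Now the second step. Its reactants are `C[C:8](C)=[CH:7][NH2:9]` and `[CH:1]#[C:4][NH2:2]`. In step 2 H9-C4 and C8-C1 form and N9-H9 breaks. The hydrogen H9 sits on N9 in the reactant and on C4 in the product. C1 is the alkyne carbon that bears a hydrogen, and C8 is the alkene carbon with the two methyl groups. The result is one molecule, `[H]/N=C/C(C)(C)/C=C/N`, with labels `[H]/[N:9]=[CH:7]/[C:8](C)(C)/[CH:1]=[CH:4]/[NH2:2]`. Read off it: C8 has four carbon neighbours, namely two methyl groups, C7 and C1. N9-C7 rises to a double bond, and N9 keeps one hydrogen. C8-C7 drops to a single bond. C4 and C1 are joined by a double bond; C4 bears the former H9 and the amino nitrogen N2. The molecule is an open chain and holds no ring.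

At the saddle point the reacting atoms form a ring of six atoms: N9, H9, C4, C1, C8 and C7. How far has each changing bond come there? The distances are 1.96 Å for H9-C4 and 2.02 Å for C8-C1 and 1.06 Å for N9-H9 at the saddle point of step 2. The bonds made and broken show a bond order of 0.13 for H9-C4, a bond order of 0.43 for C8-C1 and a bond order of 0.77 for N9-H9. The bonds that only change their order have a bond order of 1.29 for N9-C7, a bond order of 1.39 for C8-C7 and a bond order of 2.16 for C4-C1.

And the energies of this step? The climb comes out as a barrier of 25.3 kcal/mol for step 2. The step brings a reaction energy of -39.5 kcal/mol for step 2. The way back meets a reverse barrier of 64.7 kcal/mol for step 2.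

With the last side reached, the energies of the whole chain can be set on one scale. Each step is an entry of its own in the data set; we have joined them: one entry's product side is the next entry's reactant side, and its energies in the two entries agree within 0.05 kcal/mol. Whether a molecule would take this road, the numbers do not say. How is a height on that scale made? The products of step 1 lie 0.1 kcal/mol above the starting molecule; step 2's barrier is 25.3 kcal/mol; so its saddle point lies 25.4 kcal/mol above the starting molecule. Which point stands on top? The highest point of this chain is the saddle point of step 2, 25.4 kcal/mol above the starting molecule. What do the two measures of height say? The largest barrier is step 2's, 25.3 kcal/mol; the largest rise, 25.4 kcal/mol, runs from the starting molecule to step 2's saddle point; both end at that saddle point: judged by electronic energy, no step of this chain is called the slowest. And where does the road finish? This chain ends 39.4 kcal/mol below the starting molecule.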